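Take the drawing first and nothing else on trust: `O=c1o[cH:3][cH:7][cH:9][c:1]1F.c1coc([C:2]#[CH:8])n1>>O=C1O[C@@H:3]2[CH:7]=[CH:9][C@@:1]1(F)[C:2](c1ncco1)=[CH:8]2`. In the ring of `O=c1o[cH:3][cH:7][cH:9][c:1]1F`, C1 bears the fluorine and is bonded to the carbonyl carbon of the lactone, and C3 carries a hydrogen and is bonded to the ring oxygen. C7 and C9 lie between C3 and C1 on the remaining side of that ring. In `c1coc([C:2]#[CH:8])n1`, C2 bears the oxazole ring and C8, the other alkyne carbon, carries a hydrogen. Two bonds form: C1-C2 and C3-C8. The product as drawn has a double bond between C2 and C8 and another between C7 and C9, with the lactone bridge still in place.

As drawn, from left to right, this step is a Diels-Alder reaction of a 2-pyrone with an alkyne.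

What could one say from these structures alone? The forecaster reasoned that the lactone carbonyl and the fluorine would leave the ring short of electrons. It expected the oxazole ring to polarise the alkyne only mildly. The forecaster expected a barrier raised by this poor match and by the distortion of the alkyne. The forecaster mistakenly argued that donation from the oxygen lone pair should make C3 the more nucleophilic end of the ring, when such donation in fact favours the far end of the diene, C1. It reasoned that the oxazole ring on C2 should make C8 the more electrophilic alkyne carbon. The forecaster expected C3-C8 to form before C1-C2. The forecaster pictured a single concerted stage with one transition state and no intermediate. It expected that transition state to be central.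

Now the calculation. Energies are given in electronic energy at B3LYP-D3(BJ)/def2-SVP in the gas phase, unless something else is named, and a barrier is counted from the complex of the two partners. The bond orders are of Wiberg's kind, in the IAO basis.

How far apart do C3 and C8 stand, and C1 and C2, high on the climb? 26% into the stretch of the path in which the bonds change, the electronic energy at B3LYP-D3(BJ)/def2-SVP in the gas phase stands at 21.8 kcal/mol above the complex of the two partners; C1-C2 is 2.60 Å long (bond order 0.14), C3-C8 is 2.09 Å long (0.35).

Where, then, is the transition state? The transition state lies at 32% of the stretch of the path in which the bonds change. The blind forecast that the transition state would be central does not hold: the two forming bonds have made 32% of their change in bond order at the transition state, on average: by that measure (under 40% early, over 60% late) it is early; where it lies on the way, in per cent of the stretch, is another measure.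

How high is it? The calculation arrives at a barrier of 26.5 kcal/mol in electronic energy above the complex of the two partners at ωB97M-V/def2-TZVP//B3LYP-D3(BJ)/def2-SVP in the gas phase. Beside it stands a barrier of 22.5 kcal/mol in electronic energy above the complex of the two partners at B3LYP-D3(BJ)/def2-SVP in the gas phase. The blind forecast of 24.0 kcal/mol for the barrier in electronic energy above the complex of the two partners at B3LYP-D3(BJ)/def2-SVP in the gas phase lies 1.5 kcal/mol over the calculated value and counts as a hit.

Do C3-C8 and C1-C2 change together, or one after the other? The blind forecast that C3-C8 would change before C1-C2 along the path holds: along the path C3-C8 changes before C1-C2.

Where along the stretch does each bond reach its midpoint? C3-C8 is half changed at 34% of the stretch of the path in which the bonds change, and C1-C2 is half changed at 62% of that stretch.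

How do C1-C2 and C3-C8 stand on the far side of the saddle? 75% into the stretch of the path in which the bonds change, the electronic energy at B3LYP-D3(BJ)/def2-SVP in the gas phase stands at 0.1 kcal/mol above the complex of the two partners; C1-C2 is 2.00 Å long (bond order 0.63), C3-C8 is 1.56 Å long (0.93).

The point at 75% of that stretch is not the path's end: its energy stands 32.3 kcal/mol above the minimum at the product end of the path. The step carries a -32.2 kcal/mol reaction energy in electronic energy between the minima at the two ends of the path at B3LYP-D3(BJ)/def2-SVP in the gas phase.

How many stages does the path have? The blind forecast that the path would run in one stage holds: the path has a single stage.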